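`CO[C:2](=[S:8])[O:1][c:3]1ccc(C(C)=O)cc1`

The bonds to be made and broken are C3-S8, which forms, and C3-O1, which breaks, in the reaction `CO[C:2](=[S:8])[O:1][c:3]1ccc(C(C)=O)cc1>>CO[C:2]([S:8][c:3]1ccc(C(C)=O)cc1)=[O:1]`. As drawn, from left to right, this step is a 1,3 shift of an aryl group from oxygen to sulfur in O-aryl thiono compounds. The reactant is one neutral molecule built around C2, the thiocarbonyl carbon. C2 carries three substituents: a methoxy group, S8 through a double bond, and O1 through a single bond. S8 is terminal, bonded to C2 alone. O1 has two neighbours, C2 and C3, and links the thiocarbonyl carbon to the aryl group. C3 is a carbon of a six-membered benzene ring and carries no hydrogen. At the ring position para to C3 stands an acetyl group, a carbonyl carbon bearing a methyl group. The four remaining ring carbons each carry one hydrogen. In the product, O1-C2 rises to a double bond and C2-S8 drops to a single bond. O1 is now terminal, C2 is a carbonyl carbon, and S8 links C2 to the ring at C3, the carbon that now bears sulfur. The two barriers are taken from the reactant at its lowest located minimum; one level serves throughout, B3LYP-D3(BJ)/def2-SVP, for geometries and harmonic frequencies too; free energies are for an ideal gas at 1 atm, 298.15 K; in this class one molecule passes through the saddle point. From electronic to Gibbs free energy a barrier adds three changes: zero-point energy, thermal enthalpy, and entropy times minus the temperature. This step's barrier: 41.8 kcal/mol in electronic energy, 41.6 kcal/mol in free energy; the correction is -0.2 kcal/mol. The corrections of 253 counted steps of the class have a median of -1.1 kcal/mol; four fifths lie from -1.8 kcal/mol to -0.4 kcal/mol; the step told here lies over that range. The electronic barrier of a further step, lowered by 1.1 kcal/mol, estimates the barrier in free energy; the margin, 0.7 kcal/mol, was enough for at least four in five counted steps. Tried on this step: 41.8 kcal/mol with 1.1 kcal/mol taken off comes to 40.7 kcal/mol; the calculation gives 41.6 kcal/mol: 0.9 kcal/mol off, outside the margin.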